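Notes to self on one step. The forecaster could see the structures, the bonds that change, the level, the medium and what was asked. It could see no number from the calculation.

The step: `C/[N:9]=[N+:2](\C)[N-:6]c1ccccc1.FC(F)(F)[C:1]#[CH:7]>>C[N:9]1[N:2](C)[N:6](c2ccccc2)[CH:7]=[C:1]1C(F)(F)F`. The step drawn here, read from left to right, is a 1,3-dipolar cycloaddition of an azimine to an alkyne. Partner A is `C/[N:9]=[N+:2](\C)[N-:6]c1ccccc1`, which bears N2, N6 and N9, and partner B is `[CH:7]#[C:1]C(F)(F)F`, which bears C1 and C7.

Reading the drawing comes before anything else. In partner A the three nitrogens form a chain, N9 to N2 to N6. N9 carries a methyl group and is drawn doubly bonded to N2. N2 carries the other methyl group and the formal plus charge. N6 carries the phenyl group and the formal minus charge. In partner B a triple bond joins C1 and C7; C1 carries the trifluoromethyl group and C7 carries the one hydrogen. Two bonds form, N9-C1 and N6-C7. That closes a five-membered ring of N9, N2, N6, C7 and C1. N9-N2 drops to a single bond, and C1-C7 is drawn double in the product.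

Now the forecast, from structures alone. The forecaster judged N6 to be the nucleophilic end of the dipole, and it thought N9 the less nucleophilic end. The forecaster argued that the trifluoromethyl group on C1 would drain the triple bond and make C7 the electrophilic carbon. Because the two ends of each partner differ, the forecaster expected N6-C7 to be the shorter of the two new bonds at the transition state and N9-C1 the longer. The forecaster reasoned that the phenyl group on N6 would temper the nucleophilicity only slightly. Partner A was thought to be a fairly high-lying dipole and partner B a good acceptor, so the electronic match should be favourable. Bending the alkyne toward the ring should cost some distortion, and that cost should keep the barrier from being very small. With both new bonds still long, the forecaster pictured a central transition state, neither early nor late.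

So to the calculation, and to the saddle point itself. How long is the bond growing at N9? The optimised structure has an N9-C1 distance of 2.10 Å at the transition state. The forecast of 2.40 Å for N9-C1 is 0.30 Å longer than the calculated value. And the bond growing at N6? At the same point the geometry shows an N6-C7 distance of 2.15 Å. The forecast of 2.10 Å for N6-C7 is 0.05 Å shorter than the calculated value and counts as a hit. The finished ring has an N9-C1 distance of 1.40 Å at the product end of the path and an N6-C7 distance of 1.42 Å.

Next comes the height of the climb. The level is ωB97M-V/def2-TZVP//B3LYP-D3(BJ)/def2-SVP in the gas phase and the energies are given in electronic energy, unless something else is named; a barrier is counted from the complex of the two partners. The computed climb comes out as a 17.0 kcal/mol barrier in electronic energy above the complex of the two partners at ωB97M-V/def2-TZVP//B3LYP-D3(BJ)/def2-SVP in the gas phase. The blind forecast of 14.0 kcal/mol for the barrier in electronic energy above the complex of the two partners at ωB97M-V/def2-TZVP//B3LYP-D3(BJ)/def2-SVP in the gas phase lies 3.0 kcal/mol under the calculated value. For the whole step the calculation gives a -49.7 kcal/mol reaction energy in electronic energy between the minima at the two ends of the path at ωB97M-V/def2-TZVP//B3LYP-D3(BJ)/def2-SVP in the gas phase.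

Then the orbitals of the two molecules. Partner A has the HOMO of partner A at -5.4 eV at B3LYP-D3(BJ)/def2-SVP and the LUMO of partner A at -1.4 eV at B3LYP-D3(BJ)/def2-SVP. Partner B has the HOMO of partner B at -8.9 eV at B3LYP-D3(BJ)/def2-SVP and the LUMO of partner B at -0.3 eV at B3LYP-D3(BJ)/def2-SVP. Setting each filled orbital against the other molecule's empty one: the gap from the HOMO of partner B to the LUMO of partner A at B3LYP-D3(BJ)/def2-SVP, 7.5 eV, is larger than the gap from the HOMO of partner A to the LUMO of partner B at B3LYP-D3(BJ)/def2-SVP, 5.0 eV.

How much charge moves on the way up, and where does it sit? By bond order is meant the Wiberg bond order in the IAO basis, by charge the IAO charge, at B3LYP-D3(BJ)/def2-SVP. Partner A has given up 0.12 e of charge at the transition state, and partner B has taken up 0.12 e of charge at the transition state. Atom by atom, N9 has a charge of -0.30 e on N9 at the reactant end of the path and then a charge of -0.21 e on N9 at the transition state. At N6 the pair is a charge of -0.30 e on N6 at the reactant end of the path and a charge of -0.22 e on N6 at the transition state. On the alkyne side, C1 has a charge of -0.10 e on C1 at the reactant end of the path and then a charge of -0.11 e on C1 at the transition state, while C7 has a charge of -0.11 e on C7 at the reactant end of the path and then a charge of -0.16 e on C7 at the transition state.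

Last question: how far have the bonds come at the saddle point? The two new bonds carry an N9-C1 bond order of 0.36 and an N6-C7 bond order of 0.34. The bonds inherited from the partners carry an N9-N2 bond order of 1.30, a C1-C7 bond order of 2.44 and an N2-N6 bond order of 1.28. Along the path the bonds change in one stage, and along the path N6-C7 and N9-C1 change together. At the transition state, N9-C1 and N6-C7 are about equally far along, with a synchronicity of 0.99 at the transition state. On average the two forming bonds stand at 32% of their change in bond order at the transition state. The blind forecast that the transition state would be central does not hold: the transition state is early.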